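Note to self: what has to be made and broken in `CC[C:9](=[O:5])[N:4](C)[Si:6](C)(C)C>>CC/[C:9]([O:5][Si:6](C)(C)C)=[N:4]\C`? Si6-O5 forms and Si6-N4 breaks. N4-C9 rises to a double bond, and C9-O5 drops to a single bond. As drawn, from left to right, this step is a 1,3-shift of a silyl group from nitrogen to oxygen.

Reading the two sides: on the left, N4 carries a methyl group, the silicon with its three methyl groups, and C9; C9 also carries an ethyl group and a double bond to O5. On the right, Si6 is bonded to O5, N4 keeps its methyl group and C9 keeps its ethyl group. The bonds that change all run among four atoms: Si6, N4, C9 and O5.

The saddle point and the minima on both sides were optimised at B3LYP-D3(BJ)/def2-SVP; every other level here is a single point on those geometries. Open questions for this one saddle point: what happens to the barrier when only the basis set changes? What happens when a level differs in both functional and basis set? Which way does each shift go, and by how much?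

Unless something else is named, an energy here is an electronic energy at B3LYP-D3(BJ)/def2-SVP in the gas phase, and a barrier is counted from the reactant at its lowest located minimum.

Start with the two levels that change the basis set alone. Going from B3LYP-D3(BJ)/def2-SVP to B3LYP-D3(BJ)/6-31G(d)//B3LYP-D3(BJ)/def2-SVP, in electronic energy in the gas phase, lowers the barrier, counted from the reactant at its lowest located minimum, by 1.2 kcal/mol. Then, going from B3LYP-D3(BJ)/def2-SVP to B3LYP-D3(BJ)/def2-TZVP//B3LYP-D3(BJ)/def2-SVP, in electronic energy in the gas phase, moves the barrier, counted from the reactant at its lowest located minimum, by 0.6 kcal/mol, which counts as about the same.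

Now the two levels that differ in both functional and basis set. Going from B3LYP-D3(BJ)/def2-SVP to PBE0-D3(BJ)/def2-TZVP//B3LYP-D3(BJ)/def2-SVP, in electronic energy in the gas phase, lowers the barrier, counted from the reactant at its lowest located minimum, by 2.2 kcal/mol. Then, going from B3LYP-D3(BJ)/def2-SVP to ωB97X-D/def2-TZVP//B3LYP-D3(BJ)/def2-SVP, in electronic energy in the gas phase, moves the barrier, counted from the reactant at its lowest located minimum, by 0.6 kcal/mol, which counts as about the same.

Next, the barriers themselves, with the geometry's own level at the head of the line and the others in the same order. With the saddle point and the minima on both sides kept as optimised at B3LYP-D3(BJ)/def2-SVP, the barrier in electronic energy above the reactant at its lowest located minimum in the gas phase comes to 18.3 kcal/mol at B3LYP-D3(BJ)/def2-SVP, 17.1 kcal/mol at B3LYP-D3(BJ)/6-31G(d), 17.7 kcal/mol at B3LYP-D3(BJ)/def2-TZVP, 16.0 kcal/mol at PBE0-D3(BJ)/def2-TZVP and 17.7 kcal/mol at ωB97X-D/def2-TZVP.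

And how far apart do the two sides of the step lie at each of these levels? The calculation has a 4.9 kcal/mol reaction energy in electronic energy between the separate, relaxed molecules of the two sides at B3LYP-D3(BJ)/def2-SVP in the gas phase. Next in line stands a 3.4 kcal/mol reaction energy in electronic energy between the separate, relaxed molecules of the two sides at B3LYP-D3(BJ)/6-31G(d)//B3LYP-D3(BJ)/def2-SVP in the gas phase. Then comes a 2.9 kcal/mol reaction energy in electronic energy between the separate, relaxed molecules of the two sides at B3LYP-D3(BJ)/def2-TZVP//B3LYP-D3(BJ)/def2-SVP in the gas phase. The fourth entry in my notes is a 4.0 kcal/mol reaction energy in electronic energy between the separate, relaxed molecules of the two sides at PBE0-D3(BJ)/def2-TZVP//B3LYP-D3(BJ)/def2-SVP in the gas phase. The line closes with a 4.2 kcal/mol reaction energy in electronic energy between the separate, relaxed molecules of the two sides at ωB97X-D/def2-TZVP//B3LYP-D3(BJ)/def2-SVP in the gas phase.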